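How far along its path does the saddle point of this cation's step lie, and where does that stand among steps of its kind?

Let us take the drawing slowly and read it group by group: `CC(C)(C)[C+]([CH:4]=[CH2:3])[C:6](C(F)(F)F)=[CH2:8]>>CC(C)(C)C1=[C:6](C(F)(F)F)[CH2:8][CH2:3][CH+:4]1`. The carbon that carries the formal positive charge in the reactant has no label, so I will call it the central carbon. It bears a tert-butyl group and two arms. One arm is a vinyl group: C4 is joined to the central carbon and doubly bonded to C3, and C3 is a methylene end. The other arm starts at C6, which carries a trifluoromethyl group and is doubly bonded to C8, a second methylene end. The two end atoms, C3 and C8, carry hydrogens alone. The substituents stand next to them: the trifluoromethyl group on C6, directly beside C8, and the tert-butyl group on the central carbon, between the two arms. C4 carries one hydrogen and no further group.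

As drawn, from left to right, this step is a 4 pi electrocyclic ring closure of a pentadienyl cation.

Now follow the atoms through the step. Read along the chain and you meet C3, C4, the central carbon, C6 and C8, in that order, so C3 and C8 are its two ends. Between these ends the new bond C3-C8 forms, and that one link closes the chain on itself. The product, `CC(C)(C)C1=[C:6](C(F)(F)F)[CH2:8][CH2:3][CH+:4]1`, is a cyclic cation whose ring holds five carbons. C3-C4 drops to a single bond, and C6-C8 drops to a single bond. No bond breaks: every atom of the reactant stays attached to the neighbours it had. C3 and C8 are now ring methylene groups joined to each other. As drawn, the carbon with the tert-butyl group is doubly bonded to C6, which keeps its trifluoromethyl group. The formal positive charge is drawn on C4, which still holds its one hydrogen and stands beside the carbon with the tert-butyl group.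

Energies are electronic, at B3LYP-D3(BJ)/def2-SVP in the gas phase, counted from the minimum at the reactant end of the path; how far a bond has come means the share made of its change in Wiberg bond order between the path's two ends. The step has a barrier of 7.3 kcal/mol and a reaction energy of -20.9 kcal/mol. The saddle point in numbers: C3-C8 2.22 Å (bond order 0.35). The 180 steps of its class, computed alike, have a median of 29% for how far the forming bond has come at the saddle point, and eight of ten lie between 21% and 43%; here it is 31%: this step lies inside that span. Up to a reaction energy of -21.1 kcal/mol, their median, these steps make up the more downhill half, with saddle points at a median of 25%; the other half at 38%: in this class the bonds have come less far at the saddle points of the more downhill steps; this step is of the less downhill half. Three classes computed alike, in the order of their median reaction energies, each with that median and with the median of how far the bonds have come at its saddle points: a 1,3-dipolar cycloaddition of a nitrile oxide to a nitrile, 59 steps: -52.5 kcal/mol, 21%; this step's class, 180 steps: -21.1 kcal/mol, 29%; a loss of carbon dioxide from a 1,3,4-oxathiazol-2-one to a nitrile sulfide, 201 steps: +8.4 kcal/mol, 62%. On a next step of this step's class allow for 14 points to either side of the class's median: eight of ten or more of its steps lie within that; less far the more downhill that next step is.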